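`[RhH2+:4]<-1<-2(<-[OH:2]C)(<-[P:7](C(C)C)(CC[P:8]1(C(C)C)C(C)C)C(C)C)<-[CH2:5]=[CH:3]2[C@@H](c1ccc(cc1)O)C1C(=[O:6])C=C(C(=O)C=1)OC>>[RhH+:4]<-1(<-[OH:2]C)([C@H:3]([C@H](C2C(C=C(OC)C(C=2)=O)=[O:6])c2ccc(O)cc2)[CH3:5])<-[P:8](C(C)C)(CC[P:7]1(C(C)C)C(C)C)C(C)C`

From the methoxy group the eye crosses the quinone ring, past the carbonyl oxygen O6, to a ring carbon joined to a saturated carbon that also bears a phenol ring. That saturated carbon leads to C3, doubly bonded to the terminal carbon C5, and the pair sits side-on on Rh4, which also holds H4, a second hydrogen, P7, P8 and an oxygen bearing H2. The drawing shows an insertion of an alkene into one rhodium-hydrogen bond of a cationic dihydride. The ligands of Rh4 at the start include bis(diisopropylphosphino)ethane and methanol. The complex is a singly charged cation, taken without a counterion. At the start the alkene is already lined up with the bond from Rh4 to H4. The source of both energies and geometries is a neural network potential named OrbMol v2. Forms with the ligands rearranged were not computed. This is a single step of the cycle, from a complex treated as formed.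

The forecast made ahead of the calculation had the structures, the kind of step and a remark on the starting form before it, and no number. The forecaster read the metal as an electron-poor cation needing only a small rotation and a slide of H4 toward C5, with its hydrides pushed hard by the ligands opposite them, phosphorus above all, and with the alkene made receptive to hydride by the cationic centre, and a low barrier seemed likely. Delivery to the unhindered terminal carbon C5 left the metal on C3, and the forecaster judged that this secondary alkyl, pressed against the isopropyl groups and next to a branched carbon, would raise the barrier slightly and take back part of the driving force. A weak side-on bond and a metal-hydrogen bond were being traded for a carbon-hydrogen bond and a metal-carbon bond, which pointed downhill. The product was formally unsaturated, however, with only partial relief from an agostic contact of the new methyl group or a weak contact from the ring, and the forecaster settled on moderate exothermicity. The saddle was placed early to central, with H4 still substantially bonded to Rh4.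

OrbMol v2 imitates ωB97M-V/def2-TZVPD; a small network trained at that level on like steps corrected the electronic energies. The electronic energies contain no zero-point energy, while a hydrogen moves in this step. Gas-phase electronic energy is meant, counted from the first minimum. The step crosses a barrier that comes to 2.6 kcal/mol. The barrier belongs to a single starting conformer. The guess for the barrier, 7.0 kcal/mol, came out 4.4 kcal/mol too high. The second minimum sits 3.3 kcal/mol below the first. For end minus start the guess stood at -8.0 kcal/mol, 4.7 kcal/mol too low. One barrier of the step, forward or back, is near the error of the method.

C5-H4 forms, and Rh4-H4 and Rh4-C5 pass into an agostic contact. In the starting form Rh4-H4 is 1.57 Å, at the top of the barrier 1.61 Å, in the final form 1.85 Å. The guess of 1.67 Å for Rh4-H4 in the transition state came out 0.06 Å too long. C5-H4 is 1.18 Å in the final form. The saddle-point length of C5-H4 is left out, as the method fixes it less well. At the top of the barrier Rh4-C5 measures 2.24 Å; it is 2.26 Å in the starting form and 2.32 Å in the final form. C3-C5 stands at 1.42 Å at the top of the barrier, against 1.38 Å in the starting form and 1.50 Å in the final form. Rh4-C3 is 2.17 Å at the top of the barrier and 2.08 Å in the final form. At the top of the barrier the angle C3-Rh4-H4 comes to about 85°; it is about 100° in the starting form and 70° in the final form. In the starting form Rh4-P7 is 2.41 Å, at the top of the barrier 2.36 Å, in the final form 2.27 Å. At the top of the barrier Rh4-P8 reads 2.31 Å; it is 2.27 Å in the starting form and 2.36 Å in the final form. At the end H4 and C5 are held by Rh4 in an agostic contact, which the drawing does not show. H2···O6 keeps the value 1.7 Å from start to end.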